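The bonds to be made and broken are read from the labels of `[CH:7]#[N+:9][O-:1].CC/[CH:4]=[CH:8]/C=O>>CC[C@@H:4]1[CH:7]=[N:9][O:1][C@H:8]1C=O`. Two new bonds have to form, C7-C4 and O1-C8, and no bond breaks outright. Each of them joins one end of the three-atom unit C7, N9, O1 of the nitrile oxide to one carbon of the alkene. C7-N9 is a triple bond in the reactant and drops to a double bond in the product. C4-C8 is a double bond in the reactant and drops to a single bond. N9-O1 is drawn as a single bond on both sides of the arrow, while the formal charges drawn on N9 and O1 in the reactant are absent from the product. The drawn product also gives the orientation: C7, which carries one hydrogen, bonds to C4, the alkene carbon bearing the ethyl group, and O1 bonds to C8, the alkene carbon bearing the formyl group. Reading the new ring round from C4 gives C7, N9, O1, C8 and back to C4, so the product has a ring of five atoms, and the ethyl and formyl groups stand on neighbouring ring carbons. C4 and C8 each carry one hydrogen in the product and are stereocentres as drawn. The carbon-oxygen double bond of the formyl group is drawn unchanged on both sides. All of these changes belong to one step. At its saddle point the reacting atoms form a ring of five atoms, and the carbonyl of the formyl group is s-cis to the reacting C4-C8 double bond. What remains to ask is how high the barrier to that saddle point is.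

Each number in a solvent rests on single points at the gas-phase geometries, in electronic energy at B3LYP-D3(BJ)/def2-SVP, and is set against the gas phase; the barrier is counted from the complex of the two partners; up to 0.5 kcal/mol counts as about the same. For this step the calculation finds a barrier of 12.8 kcal/mol in the gas phase. The conductor-like model leaves the barrier unchanged to the tenth of a kcal/mol in acetonitrile and raises it by 0.1 kcal/mol in toluene: both count as about the same as in the gas phase. SMD lowers the barrier by 0.1 kcal/mol in acetonitrile and raises it by 0.3 kcal/mol in toluene: both count as about the same as in the gas phase. For each solvent the two continuum models, the conductor-like one and SMD, give barriers within 0.5 kcal/mol of each other. The formyl group stands on C8 and the ethyl group on C4 in every structure of this step. Charges are IAO charges. The labelled atoms are C7, N9 and O1 of the nitrile oxide and C4 and C8 of the alkene, and at them C7-C4 and O1-C8 form, C7-N9 drops to a double bond and C4-C8 drops to a single bond. Signs aside, the labelled atoms bear 0.21 e less charge at the transition state than at the reactant end of the path. Of every 100 steps computed alike whose labelled atoms bear over 0.10 e less charge, signs aside, at the transition state, acetonitrile in the conductor-like model lowers the barrier in 31, leaves it about the same in 36 and raises it in 33: this step is one of the 36 with about the same barrier; in SMD acetonitrile leaves this step's barrier about the same.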